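How do these two molecules join into one, and how high is the climb on the way?

Let us take it slowly, from the reactant end of the path, where both molecules stand as drawn: `O=C1CC[N+:4](=[CH2:6])[N-:5]1.CC(C)O[CH:3]=[CH2:8]>>CC(C)O[C@@H:3]1[CH2:6][N:4]2CCC(=O)[N:5]2[CH2:8]1`.

As drawn, from left to right, this step is a 1,3-dipolar cycloaddition of an azomethine imine to an alkene.

Read the left-hand molecule atom by atom. It is a five-membered ring that holds a carbonyl group, two methylene groups and two nitrogens side by side. N4 carries the positive formal charge and a double bond out of the ring to the methylene carbon C6. N5 carries the negative formal charge and stands between N4 and the carbonyl carbon. The three atoms C6, N4 and N5 in a row are the dipole.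

The other molecule has a carbon-carbon double bond, from C3 to C8. C3 carries the isopropoxy group through its oxygen, and C8 is a methylene end.

Now compare the two sides of the arrow. On the right C6 is bonded to C3 and N5 is bonded to C8, so two new bonds appear: C6-C3 and N5-C8. C6-N4 drops to a single bond, and C3-C8 drops to a single bond. C3 keeps its isopropoxy group, and the carbonyl group stays as drawn. The product as drawn holds two five-membered rings that share the nitrogen-nitrogen bond.

With the structures read, two conventions hold for all that comes. Unless something else is named, an energy here is an electronic energy at B3LYP-D3(BJ)/def2-SVP in the gas phase and a barrier is counted from the complex of the two partners. Also, the bond orders are of Wiberg's kind, in the IAO basis.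

Now follow the path. Look at the distances C6-C3 and N5-C8: 2% into the stretch of the path in which the bonds change, the electronic energy at B3LYP-D3(BJ)/def2-SVP in the gas phase stands at 10.1 kcal/mol above the complex of the two partners; C6-C3 is 2.74 Å long (bond order 0.05), N5-C8 is 2.64 Å long (0.05).

Where does the transition state lie? The transition state is reached at 47% of the stretch of the path in which the bonds change. That transition state has the endo shape, with the isopropoxy group as the reference group.

How high does it stand? In the calculation the climb comes out as a barrier of 20.1 kcal/mol in electronic energy above the complex of the two partners at B3LYP-D3(BJ)/def2-SVP in the gas phase. Beside it stands a barrier of 22.7 kcal/mol in electronic energy above the complex of the two partners at ωB97M-V/def2-TZVP//B3LYP-D3(BJ)/def2-SVP in the gas phase.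

And how far have the new bonds come at that transition state? The two forming bonds have made 38% of their change in bond order at the transition state, on average: by that measure (under 40% early, over 60% late) it is early; where it lies on the way, in per cent of the stretch, is another measure.

The path has a single stage.

Back to the distances C6-C3 and N5-C8: 76% into the stretch of the path in which the bonds change, the electronic energy at B3LYP-D3(BJ)/def2-SVP in the gas phase stands at 4.4 kcal/mol above the complex of the two partners; C6-C3 is 1.69 Å long (bond order 0.86), N5-C8 is 1.95 Å long (0.68).

The point at 76% of that stretch is not the path's end: its energy stands 33.0 kcal/mol above the minimum at the product end of the path. The calculation gives a reaction energy of -28.6 kcal/mol in electronic energy between the minima at the two ends of the path at B3LYP-D3(BJ)/def2-SVP in the gas phase.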